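What exactly changes at sulfur and silicon in this step? Let us begin with the groups at the reacting atoms, as drawn in `COCC1([S@@H+:1][Si-:3](C)C)CC1>>COCC1([S:1][SiH:3](C)C)CC1`.

As drawn, from left to right, this step is a shift of a hydrogen from sulfur to silicon in the Lewis adduct of a silylene with a single thiol molecule, the second half of the insertion into the S-H bond, computed in the gas phase.

In the reactant, S1 has three partners, H1, Si3 and a carbon atom, and it bears a formal positive charge. That carbon is a member of a cyclopropane ring and also carries a methoxymethyl group, joined through its methylene end. Si3 is bonded to S1 and holds two methyl groups; it has no hydrogen in the reactant and bears a formal negative charge. Now follow H1. The S1-H1 bond breaks, H1 passes to Si3, and the Si3-H1 bond forms. In the product, S1 has two partners, the ring carbon and Si3. Si3 has four partners: S1, the former H1 and the two methyl groups. Neither S1 nor Si3 carries a formal charge in the product.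

No structure was relaxed in a solvent model: each such model acts on the gas-phase geometries as they are; each barrier stands above the reactant at its lowest located minimum; every barrier here is an electronic energy at B3LYP-D3(BJ)/def2-SVP. This step has a barrier of 9.9 kcal/mol in the gas phase and one of 13.8 kcal/mol in a conductor-like polarizable continuum model of acetonitrile, and the shift is +3.9 kcal/mol. Among the steps counted for the class, 141 in all, the shift of the barrier has +3.7 kcal/mol as its median and +2.8 kcal/mol to +4.6 kcal/mol as the span of eight in ten; this step belongs to those counted and lies within that span. If a further step of this class is in question, add 3.7 kcal/mol to its barrier in the gas phase to estimate the one in the conductor-like model of acetonitrile, plus or minus 0.9 kcal/mol, the span's greatest distance from the median; the margin is as wide as the shift scatters in the class and says nothing of a model's accuracy. Worked through for this step, 9.9 kcal/mol plus 3.7 kcal/mol equals 13.6 kcal/mol; the barrier computed in the conductor-like model of acetonitrile is 13.8 kcal/mol; the gap, 0.2 kcal/mol, lies inside the margin; had nothing been added, 3.9 kcal/mol would lie between the two.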